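The forecaster thought of a ring falling apart on seeing `CC(=O)C(C)(C)[c:7]1[n:6][s:3][c:9](=O)[o:4]1>>CC(=O)C(C)(C)[C:7]#[N+:6][S-:3].O=[C:9]=[O:4]`. The step drawn here, read from left to right, is a loss of carbon dioxide from a 1,3,4-oxathiazol-2-one to a nitrile sulfide. The ring holds five atoms in the sequence C7, N6, S3, C9 and O4, closed by the bond from O4 back to C7. C9 carries a carbonyl oxygen, and C7 carries a quaternary carbon with two methyl groups and an acetyl group. The bonds C7-O4 and S3-C9 break, so C9 leaves with both its oxygens as carbon dioxide, `O=C=O`, and C7, N6 and S3 stay joined as the open chain of `CC(=O)C(C)(C)[C:7]#[N+:6][S-:3]`. N6 lies between C7 and S3, so the chain of the product runs from C7 through N6 to S3. The substituent on C7 stays unchanged in the drawn product.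

The forecaster reasoned that S3-C9 was the longer and weaker of these two bonds. It reasoned that sulfur would bear partial charge well as the ring opened. S3-C9 should therefore be the more stretched of the two at the transition state. The forecaster assumed that C7-O4 had partial double-bond character in the reactant ring. That bond should accordingly stretch less. The forecaster argued that delocalization in the reactant ring would have to be given up on breaking it. That loss should be the source of the barrier. The transition state should sit midway between the reactant and product geometries, with neither bond gone.

Distances come first. The optimised reactant has C7-O4 measuring 1.37 Å at the reactant end of the path, and the saddle point then shows C7-O4 measuring 2.07 Å at the transition state. On the carbon-oxygen distance, the forecast of 1.85 Å for C7-O4 is 0.22 Å shorter than the calculated value. The sulfur side of the ring runs from S3-C9 measuring 1.79 Å at the reactant end of the path to S3-C9 measuring 2.17 Å at the transition state. The forecast of 2.40 Å for S3-C9 is 0.23 Å longer than the calculated value. The guess that S3-C9 would be the more stretched of the two bonds does not hold: C7-O4 has lengthened more.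

The energy of that saddle point is the next question. The level is ωB97M-V/def2-TZVP//B3LYP-D3(BJ)/def2-SVP in the gas phase and the energies are given in electronic energy, unless something else is named; a barrier is counted from the minimum at the reactant end of the path. The climb from the ring to the saddle point comes out as a barrier of 38.8 kcal/mol in electronic energy above the minimum at the reactant end of the path at ωB97M-V/def2-TZVP//B3LYP-D3(BJ)/def2-SVP in the gas phase. The blind forecast of 32.0 kcal/mol for the barrier in electronic energy above the minimum at the reactant end of the path at ωB97M-V/def2-TZVP//B3LYP-D3(BJ)/def2-SVP in the gas phase lies 6.8 kcal/mol under the calculated value. The step as a whole carries a 17.1 kcal/mol reaction energy in electronic energy between the minima at the two ends of the path at ωB97M-V/def2-TZVP//B3LYP-D3(BJ)/def2-SVP in the gas phase.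

What remains is the look of the transition state, bond by bond. By bond order is meant the Wiberg bond order in the IAO basis, by charge the IAO charge, at B3LYP-D3(BJ)/def2-SVP. The breaking bonds stand at a C7-O4 bond order of 0.25 at the transition state and an S3-C9 bond order of 0.54. In the same structure the calculation has a C7-N6 bond order of 2.28 and a C9-O4 bond order of 1.53. The carbon atom of the departing unit goes from a charge of 0.36 e on C9 at the reactant end of the path to a charge of 0.51 e on C9 at the transition state. Its ring oxygen goes from a charge of -0.30 e on O4 at the reactant end of the path to a charge of -0.45 e on O4 at the transition state. The path has a single stage, and along the path C7-O4 changes before S3-C9. In terms of progress, C7-O4 has made 76% of its change in bond order at the transition state, while S3-C9 has made 48% of its change in bond order. The two breaking bonds have made 62% of their change in bond order on average, and the structure carries a synchronicity of 0.78 at the transition state. The blind forecast that the transition state would be central does not hold: the transition state is late.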